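`[H]/[C-:5]=[N+:4](\N)C(N)=O.[CH4:3]`

The forecaster's first thought was that the reactant `[H]/[C-:5]=[N+:4](\N)C(N)=O` should behave as a singlet carbene meeting a carbon-hydrogen bond of methane. The forecaster reasoned that the lone pair on N4 would feed into the empty orbital at C5. It reasoned that this donation would stabilise the carbene centre, and that the stabilisation would have to be given up again as C5 turns tetrahedral. The forecaster thought the carbamoyl group on N4 would take some density from the nitrogen, and it thought the amino group on N4 would add only weak donation. The forecaster judged methane to offer no help, since its bond to hydrogen was thought to be strong and unpolarised. From a stabilised carbene and an inert alkane the forecaster inferred a barrier that should lie above that of an unsubstituted carbene and below the cost of bond homolysis. For the geometry the forecaster pictured H3 bridging C3 and C5. It expected C3-H3 to be stretched appreciably and C5-H3 to be fairly short at the transition state. The forecaster argued that the loss of carbene stabilisation would push the transition state away from the reactant side, against the pull of a large energy release, and its guess for the position would be a central one.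

What the drawn structures themselves say can be put briefly. The labelled reaction is `[H]/[C-:5]=[N+:4](\N)C(N)=O.[CH4:3]>>NC(=O)[N:4](N)[CH2:5][CH3:3]`. Between the reactants and the product `[CH3:3][CH2:5][N:4](N)C(N)=O`, C5-H3 forms, C5-C3 forms and C3-H3 breaks. The drawn double bond C5-N4 drops to a single bond. At the transition state the reacting atoms C5, H3 and C3 form a ring of three atoms.

The RGD1 data set gives the saddle point and the energies: electronic energies at B3LYP-D3/TZVP in the gas phase, each side as the set optimised it, each molecule on its own. Ours, on the set's geometries, are the bond orders (Wiberg, IAO basis) and the IAO charges, at B3LYP-D3(BJ)/def2-SVP. The set assigned the saddle point to this reaction with a trained classifier, and it reports no path followed from it at a DFT level.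

The geometry of the three-atom ring is the natural place to begin, and within it the bond from the carbene carbon to the bridging hydrogen. The optimised saddle point has C5-H3 measuring 1.20 Å at the transition state. On this distance, the forecast of 1.28 Å for C5-H3 is 0.08 Å longer than the calculated value and counts as a hit. The methane bond that is given up comes next, and the same structure shows C3-H3 measuring 1.42 Å. The forecast of 1.40 Å for C3-H3 is 0.02 Å shorter than the calculated value and counts as a hit. The third edge of the ring appears with C5-C3 measuring 2.21 Å.

Lengths alone do not say how much bonding each contact carries, and the bond orders speak to that question. The analysis assigns a C5-H3 bond order of 0.63 and a C3-H3 bond order of 0.31. For the two contacts made by C5, the bond order of C5-C3 at the transition state, 0.56, is smaller than that of C5-H3, 0.63. The link to nitrogen is described by a C5-N4 bond order of 1.25 at the transition state. On how far each of the three has come: C5-H3 stands at 66% of its change in bond order, C5-C3 stands at 55% of its change in bond order, and C3-H3 stands at 68% of its change in bond order. On average the three forming and breaking bonds stand at 63% of their change in bond order. As to where that places the saddle point, the blind forecast that the transition state would be central does not hold: the saddle point is late.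

The energies remain. For the reaction as a whole the data set yields a reaction energy that comes to -53.8 kcal/mol. The way back meets a reverse barrier above the product that comes to 77.7 kcal/mol. In the forward direction the calculation gives a barrier above the separate reactants that comes to 23.9 kcal/mol. Regarding this height, the blind forecast of 27.0 kcal/mol for the barrier lies 3.1 kcal/mol over the calculated value.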